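Student: How high is the barrier for `C/[CH:2]=[CH:5]/[CH2:3][CH2:8]/[CH:7]=[CH:4]/C(N)=O>>C[C@@H:2]([CH:5]=[CH2:3])[C@@H:4](C(N)=O)[CH:7]=[CH2:8]`, and what does the saddle point look like?

Tutor: Let me begin with somebody who saw only the drawn structures. The forecaster thought at once of a sigmatropic shift in a diene whose double bonds are linked by two methylene groups. It reasoned that the six reacting carbons would pass through one cyclic arrangement of the chair kind. The forecaster assumed that the methyl group on C2 would add next to nothing. The amide group on C4 was thought to stabilise the delocalised arrangement somewhat, and the forecaster argued that this should tighten the new contact at C4. The forming bond was therefore expected to be the shorter of the two partial bonds. The forecaster judged that the driving force would be small, and it concluded that the transition state should be central. For the barrier, the forecaster reasoned from the value it assumed for the unsubstituted shift, and it thought that the amide group would take something off that value.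

Now read the structures yourself. The reactant is `C/[CH:2]=[CH:5]/[CH2:3][CH2:8]/[CH:7]=[CH:4]/C(N)=O` and the product is `C[C@@H:2]([CH:5]=[CH2:3])[C@@H:4](C(N)=O)[CH:7]=[CH2:8]`. C2-C4 forms. C3-C8 breaks. C5-C3 rises to a double bond, and so does C8-C7, which leaves two vinyl groups in the product. C2-C5 drops to a single bond, and C7-C4 does likewise. In the reactant, C4 carries the amide group and C2 the methyl group, and both keep them in the product, where C2 and C4 are neighbours.

Next, what the calculation finds at the saddle point, where the reacting atoms form a ring of six atoms in a chair shape. The new bond comes first in our walk through the geometry. The optimised structure has C2-C4 at 2.15 Å at the transition state, on its way to C2-C4 at 1.55 Å at the product end of the path. On this distance, the blind forecast of 2.05 Å for C2-C4 at the transition state is 0.10 Å shorter than the calculated value and counts as a hit. The bond between the two methylene carbons starts with C3-C8 at 1.55 Å at the reactant end of the path, and the saddle point shows C3-C8 at 2.23 Å at the transition state. The forecast of 2.15 Å for C3-C8 is 0.08 Å shorter than the calculated value and counts as a hit.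

Lengths are one way of asking how far a bond has come; bond orders are another. A word on definitions: the bond orders are of Wiberg's kind, in the IAO basis and the charges are IAO charges, at B3LYP-D3(BJ)/def2-SVP. In the computed structure, C2-C4 has made 45% of its change in bond order at the transition state, while C3-C8 has made 63% of its change in bond order. The other four bonds of the ring come next. Two of them show a bond order of 1.52 for C5-C3 and a bond order of 1.53 for C8-C7. The remaining two have a bond order of 1.38 for C2-C5 and a bond order of 1.36 for C7-C4. The two bonds made and unmade can also be viewed jointly: on average the two forming and breaking bonds stand at 54% of their change in bond order. Concerning the place of the saddle point along the way, the blind forecast that the transition state would be central holds: the transition state is central. Along the whole route, the path runs in one stage.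

That leaves your question about the height. The convention is this: unless something else is named, an energy here is a free energy (low modes after Grimme, 1 atm) at ωB97M-V/def2-TZVP on geometries from B3LYP-D3(BJ)/def2-SVP in the gas phase, and a barrier is counted from the minimum at the reactant end of the path. Between its ends the rearrangement has a reaction energy of 4.2 kcal/mol in free energy (low modes after Grimme, 1 atm) between the minima at the two ends of the path at ωB97M-V/def2-TZVP//B3LYP-D3(BJ)/def2-SVP in the gas phase. The climb to the chair comes out as a barrier of 39.0 kcal/mol in free energy (low modes after Grimme, 1 atm) above the minimum at the reactant end of the path at ωB97M-V/def2-TZVP//B3LYP-D3(BJ)/def2-SVP in the gas phase. For that quantity, the blind forecast of 29.0 kcal/mol for the barrier in free energy (low modes after Grimme, 1 atm) above the minimum at the reactant end of the path at ωB97M-V/def2-TZVP//B3LYP-D3(BJ)/def2-SVP in the gas phase lies 10.0 kcal/mol under the calculated value.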